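Which bonds do you have to make in `C[N-:3][N+:8]#[C:1]c1ccc(F)cc1.CO[C:7]#[CH:2]>>CO[c:7]1[n:3](C)[n:8][c:1](-c2ccc(F)cc2)[cH:2]1`? Two of them: C1-C2 and N3-C7, and you can read both off the labels. As drawn, from left to right, this step is a 1,3-dipolar cycloaddition of a nitrile imine to an alkyne.

Now take the molecules one at a time. What is `C[N-:3][N+:8]#[C:1]c1ccc(F)cc1`? It is a chain of three atoms, C1, N8 and N3. C1 is joined to N8 by a triple bond and carries a para-fluorophenyl group. N8 bears the formal positive charge and has only its two chain neighbours. N3 bears the formal negative charge and a methyl group. And the partner, `[CH:2]#[C:7]OC`? It is a terminal alkyne: C2 and C7 share a triple bond, C2 bears a hydrogen, and C7 bears a methoxy group through its oxygen. Which end meets which? You pair C1 with the hydrogen-bearing C2, and N3 with the methoxy-bearing C7. Now look at the product, `CO[c:7]1[cH:2][c:1](-c2ccc(F)cc2)[n:8][n:3]1C`. It holds a new five-membered ring of three carbons and two nitrogens, closed by the new bonds C1-C2 and N3-C7. The formal charges on N3 and N8 are gone, and C1-N8 and C2-C7, each drawn triple in its reactant, now stand as bonds of that ring.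

Geometries from B3LYP-D3(BJ)/def2-SVP; on them electronic energies in the gas phase, barriers from the separated molecules. This step's barrier reads 3.8 kcal/mol at B3LYP-D3(BJ)/def2-SVP and 6.9 kcal/mol at B3LYP-D3(BJ)/def2-TZVP, a move by +3.1 kcal/mol. For that change the class's median is +2.5 kcal/mol over 112 steps computed alike; eight of ten lie between +2.0 kcal/mol and +3.6 kcal/mol; this step lies inside that span. The barrier at B3LYP-D3(BJ)/def2-TZVP of a next step computed alike is estimated by its barrier at B3LYP-D3(BJ)/def2-SVP with the class's median added, give or take 1.1 kcal/mol: in the class itself that held for eight of ten or more of the steps. 3.1 kcal/mol is this step's miss with nothing added, 0.6 kcal/mol its miss with the median added (3.8 kcal/mol gives 6.3 kcal/mol, against 6.9 kcal/mol at B3LYP-D3(BJ)/def2-TZVP); the second is within the allowance. This step is itself among the 112 steps counted.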